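`CCC/[C:5]([CH2:4]CC)=[O+:9]/[O-:7]>>CCC/[C:5](=[CH:4]/CC)[O:9][OH:7]`

`c1coc(C/[C:5](=[O+:9]/[O-:7])[CH2:4]c2ncco2)n1>>c1coc(C/[C:5]([O:9][OH:7])=[CH:4]/c2ncco2)n1`

The two reactions drawn here belong to one class: read from left to right, each is a 1,4-shift of a hydrogen from the syn alkyl group of a carbonyl oxide to its end oxygen.

One group separates the two structures: on C4, the ethyl member carries an ethyl group and the oxazol-2-yl member an oxazol-2-yl group. The oxazol-2-yl group is a five-membered ring holding one nitrogen and one oxygen, attached through the carbon that lies between them. Each reactant is symmetric as drawn: the other arm on C5 is a methylene carbon bearing that same group, which makes it a propyl chain in the ethyl member. In both reactants C5 is double-bonded to O9, O9 carries a positive charge and is bonded to O7, and O7 carries a negative charge. This unit is the carbonyl oxide. C4 is bonded to C5 and holds H4. In the same step of both reactions, H4-O7 forms and H4-C4 breaks, while C4-C5 rises to a double bond and C5-O9 drops to a single bond. The varied group thus sits directly on C4, an atom that loses its bond to H4, and next to C5. Each product is an alkenyl hydroperoxide, with the chain C5, O9, O7, H4 and no formal charge on either oxygen. In the product of the oxazol-2-yl member, one ring stands directly on the alkene at C4 and the other on the methylene attached to C5. In the product of the ethyl member, the ethyl group stands on C4 and the propyl chain on C5.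

For either member a barrier is the height above the reactant at its lowest located minimum; no structure is optimised anew for either level: the geometries are those of B3LYP-D3(BJ)/def2-SVP; two barriers that lie 1.0 kcal/mol or less apart count as too close to call; the kind of energy and the medium stay the same throughout: electronic energy, in the gas phase.

For the ethyl member the barrier at B3LYP-D3(BJ)/def2-SVP is 18.4 kcal/mol, for the oxazol-2-yl member it is 20.1 kcal/mol; the ethyl member's is the lower by 1.7 kcal/mol.

The barriers at ωB97M-V/def2-TZVP are 18.6 kcal/mol for the ethyl member and 20.4 kcal/mol for the oxazol-2-yl member; the gap is 1.8 kcal/mol, and the lower barrier is the ethyl member's.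

With the change of level the ethyl member's barrier moves by +0.2 kcal/mol and the oxazol-2-yl member's by +0.3 kcal/mol; the oxazol-2-yl member's barrier less the ethyl member's makes a gap of +1.7 kcal/mol before the change and of +1.8 kcal/mol after, a move of 0.1 kcal/mol.

With 82 pairs of 38 reactions of this class counted, the same change of level moves a barrier by 0.4 kcal/mol in the median and a pair's gap by 0.7 kcal/mol, sizes without sign; eight of ten gaps move by 1.2 kcal/mol or less; where the gap is called at B3LYP-D3(BJ)/def2-SVP, in 54 pairs, the order holds at ωB97M-V/def2-TZVP in 50, turns in none and is too close to call in 4; this pair is among those counted.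

For a further pair of this class, the gap at ωB97M-V/def2-TZVP is estimated as the gap at B3LYP-D3(BJ)/def2-SVP, plus or minus 1.2 kcal/mol in eight cases of ten; the barriers themselves move no further in this class: 0.4 kcal/mol in the median against 0.7 kcal/mol; these numbers leave aside how near either level comes to the truth.

This pair's own move of the gap, 0.1 kcal/mol, lies within the 1.2 kcal/mol that covers eight cases of ten; the pair's order holds: the ethyl member has the lower barrier at B3LYP-D3(BJ)/def2-SVP and at ωB97M-V/def2-TZVP.

How often such an estimate holds was counted on some computed cases of the class; for further cases it may hold less often.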